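Two bonds have to be made in `C[C:6]#[N+:1][O-:3].COc1ccc(S(=O)(=O)[C:5]#[N:8])cc1>>COc1ccc(S(=O)(=O)[c:5]2[o:3][n:1][c:6](C)[n:8]2)cc1`: C6-N8 and O3-C5. Nothing drawn has to break: N1 stays bonded to O3 and to C6, and N8 stays bonded to C5.

As drawn, from left to right, this step is a 1,3-dipolar cycloaddition of a nitrile oxide to a cyano group.

Which atoms meet? In `C[C:6]#[N+:1][O-:3]`, C6 carries the methyl group and is joined to N1, which bears O3. In `COc1ccc(S(=O)(=O)[C:5]#[N:8])cc1`, C5 is joined to N8 and to the sulfur of the sulfonyl group. The oxygen end of the first molecule goes to C5, and its carbon end goes to N8. In the product `COc1ccc(S(=O)(=O)[c:5]2[n:8][c:6](C)[n:1][o:3]2)cc1`, the atoms O3, N1, C6, N8 and C5 make up a five-membered ring, with the methyl group on C6 and the sulfonyl group on C5.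

Where do the structures come from? The saddle point and the minima on both sides were optimised at B3LYP-D3(BJ)/def2-SVP, and at the saddle point the reacting atoms form a ring of five atoms. Every other level below is a single point on those structures. Two questions stay open. How high does the saddle point stand at the level of its own geometry, and how far does the number differ at the other levels?

Take the geometry's own level to begin with. From here on, unless the sentence names something else, read every energy as electronic energy at B3LYP-D3(BJ)/def2-SVP in the gas phase and every barrier as measured from the separated molecules. The calculation gives a 6.2 kcal/mol barrier above the separated molecules, in electronic energy at B3LYP-D3(BJ)/def2-SVP in the gas phase. For the whole step it finds a -57.7 kcal/mol reaction energy between the separate, relaxed molecules of the two sides, in electronic energy at B3LYP-D3(BJ)/def2-SVP in the gas phase.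

What does B3LYP/def2-SVP give on these structures? This single point yields an 11.9 kcal/mol barrier above the separated molecules, in electronic energy at B3LYP/def2-SVP//B3LYP-D3(BJ)/def2-SVP in the gas phase. For the whole step there stands a -52.9 kcal/mol reaction energy between the separate, relaxed molecules of the two sides, in electronic energy at B3LYP/def2-SVP//B3LYP-D3(BJ)/def2-SVP in the gas phase. At B3LYP-D3(BJ)/def2-SVP, in electronic energy, the D3(BJ) dispersion term lowers the barrier, counted from the separated molecules, by 5.7 kcal/mol.

Now functional and basis set both change: what does M06-2X/def2-TZVP give? The saddle point here carries a 12.9 kcal/mol barrier above the separated molecules, in electronic energy at M06-2X/def2-TZVP//B3LYP-D3(BJ)/def2-SVP in the gas phase. The two ends of the step are set apart by a -57.7 kcal/mol reaction energy between the separate, relaxed molecules of the two sides, in electronic energy at M06-2X/def2-TZVP//B3LYP-D3(BJ)/def2-SVP in the gas phase. With B3LYP-D3(BJ)/def2-SVP as the reference, M06-2X/def2-TZVP//B3LYP-D3(BJ)/def2-SVP gives a barrier, counted from the separated molecules, that is 6.7 kcal/mol higher, in electronic energy in the gas phase.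

One level remains, and the question is put once again: what does ωB97X-D/def2-TZVP give? Its single point on the saddle point yields a 13.4 kcal/mol barrier above the separated molecules, in electronic energy at ωB97X-D/def2-TZVP//B3LYP-D3(BJ)/def2-SVP in the gas phase. Its figure for the whole step is a -58.4 kcal/mol reaction energy between the separate, relaxed molecules of the two sides, in electronic energy at ωB97X-D/def2-TZVP//B3LYP-D3(BJ)/def2-SVP in the gas phase. With B3LYP-D3(BJ)/def2-SVP as the reference, ωB97X-D/def2-TZVP//B3LYP-D3(BJ)/def2-SVP gives a barrier, counted from the separated molecules, that is 7.2 kcal/mol higher, in electronic energy in the gas phase.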